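The bonds to be made and broken are read from the labelled reaction `[CH2:7]=[S+:3][O-:6].FC(F)[C:2]1=[CH:8]CCC1>>FC(F)[C@@:2]12CCC[C@@H:8]1[CH2:7][S:3][O:6]2`. The step drawn here, read from left to right, is a 1,3-dipolar cycloaddition of a sulfine (a thiocarbonyl oxide) to an alkene. The ring that holds the reacting double bond sits under the dipole's middle atom, and the group on that ring's reacting carbon points away from that atom. The dipole `[CH2:7]=[S+:3][O-:6]` is a chain of three atoms: the methylene carbon C7, double-bonded to S3, which bears a formal positive charge, and O6, singly bonded to S3 and bearing a formal negative charge. The alkene `FC(F)[C:2]1=[CH:8]CCC1` holds its double bond, C8-C2, inside a five-membered carbocycle; C2 carries the difluoromethyl group and C8 carries one hydrogen. Two bonds form: C7-C8 links the methylene carbon to the hydrogen-bearing alkene carbon, and O6-C2 links the oxygen to the carbon with the difluoromethyl group. C7-S3 drops to a single bond, and C8-C2 drops to a single bond. In the product `FC(F)[C@@:2]12CCC[C@@H:8]1[CH2:7][S:3][O:6]2`, S3 carries no formal charge and is bonded to C7 and O6 alone. A second five-membered ring, made of C2, C8, C7, S3 and O6, shares C2 and C8 with the carbocycle. C2 is bonded there to O6, C8, the difluoromethyl group and a ring methylene carbon. Every barrier is taken from the separated molecules; a solvent model enters by single points alone, on the geometries optimised in the gas phase; the barriers told here are electronic energies, all at B3LYP-D3(BJ)/def2-SVP. The barrier of this step is 4.8 kcal/mol in the gas phase, 6.5 kcal/mol in a conductor-like polarizable continuum model of toluene; that makes a shift of +1.7 kcal/mol. Taking the 492 counted steps of the class together, the median of the shifts is +1.3 kcal/mol, and +0.7 kcal/mol to +1.9 kcal/mol is the span of eight in ten; this step does not belong to those counted and lies within that span. Turning to a further step of this class, the barrier in the gas phase plus 1.3 kcal/mol serves as the estimate of the one in the conductor-like model of toluene; the margin on that is 0.6 kcal/mol, the farthest that the span runs from its median; that margin is on the change of medium alone. For the step at hand, 4.8 kcal/mol plus 1.3 kcal/mol gives 6.1 kcal/mol; in the conductor-like model of toluene the calculation finds 6.5 kcal/mol, so that 0.4 kcal/mol lies between the two, inside the margin; without the 1.3 kcal/mol of the rule the gap is 1.7 kcal/mol. Oxidised sulfur needs a larger basis than def2-SVP. On the same geometries the more reliable ωB97M-V/def2-TZVP gives this step a gas-phase barrier of 17.2 kcal/mol.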